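In `O=[CH:3][O:5]/[N:8]=[N:9]\O>>O=[CH:3]/[N+:8](=[N:9]/O)[O-:5]`, C3-N8 has to be made and C3-O5 has to be broken: what does that step look like, and how high is its barrier?

The class of this step gathers steps that start from one molecule, drawn from two public data sets and recomputed alike, in each of which, as here, a carbon-nitrogen bond forms and a carbon-oxygen bond breaks. For the class it counts which bonds change and which of them share an atom, nothing else in the molecule; no member has more than 10 non-hydrogen atoms.

Let us take the drawing patiently, from one end of the chain to the other. The reactant is an open chain of six heavy atoms, with no ring in it and no formal charge on any atom. At one end stands a formyl group: C3 carries a hydrogen and a carbonyl oxygen, and its remaining bond goes to O5. O5 is the bridge of the chain, with C3 on one side and N8 on the other. N8 is joined by a double bond to N9, and N9 bears a hydroxyl group at the other end of the chain. Neither nitrogen carries a hydrogen. In this step the formyl group passes from O5 to its neighbour N8: C3-O5 breaks, and C3-N8 forms in the same step. What is new in the product is a formyl group on nitrogen. N8 now bears C3 and a formal positive charge, and O5 is a terminal oxygen with a formal negative charge.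

Counted from the minimum at the reactant end of the path: electronic energies, gas phase, geometries from B3LYP-D3(BJ)/def2-SVP throughout. -0.1 kcal/mol: by so much this step's barrier moves from B3LYP/def2-SVP, 40.3 kcal/mol, to B3LYP-D3(BJ)/def2-SVP, 40.2 kcal/mol. Eight of ten of the 120 steps of its class computed alike show a move between -1.8 kcal/mol and -0.2 kcal/mol, with a median of -0.8 kcal/mol: this step lies over the upper end of that span. The class's median move, -0.8 kcal/mol, is smaller than the allowance, so it is the allowance that counts; take the barrier at B3LYP/def2-SVP of a next step computed alike and add the median of its class; the barrier at B3LYP-D3(BJ)/def2-SVP should lie within 1.0 kcal/mol of that: in the class itself that held for eight of ten or more of the steps. With nothing added this step's barriers at B3LYP/def2-SVP and at B3LYP-D3(BJ)/def2-SVP lie 0.1 kcal/mol apart; with the median added the sum reads 39.5 kcal/mol and misses by 0.7 kcal/mol: within the allowance; here the barrier at B3LYP/def2-SVP taken as it is lies nearer than the sum; the allowance is the longer of the span's two sides from the median, so a step beyond the end nearer the median can still lie within the allowance. This step is one of the 120 steps counted.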